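What sits on or next to the reacting atoms? The drawing settles that much: `CO[c:1]1[cH:7][cH:8]o[cH:2]1.C1CC([CH:6]=[O:9])C1>>CO[C:1]1=[CH:7][C@H:8]2O[C@@H:2]1[C@H:6](C1CCC1)[O:9]2`. In the five-membered ring, the methoxy group stands on C1, and C1 is bonded to C2. C2 and C8 each carry the ring oxygen and one hydrogen, and C7 lies between C1 and C8. In the other molecule, C6 carries the cyclobutyl group, one hydrogen and the double bond to O9. Two bonds form, C2-C6 and C8-O9. C1-C7 rises to a double bond, and C1-C2, C7-C8 and C6-O9 each drop to a single bond.

As drawn, from left to right, this step is a hetero-Diels-Alder reaction of a diene with a heterodienophile.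

Two things have to be known here. How high is the barrier, and how much does that number shift when the level changes? The geometries come from one level alone: the saddle point and the minima on both sides were optimised at B3LYP-D3(BJ)/def2-SVP, and every other level is a single point on those geometries. At that saddle point, the reacting atoms form a ring of six atoms, and the arrangement is exo. Throughout, unless the sentence names something else, read every energy as electronic energy at B3LYP-D3(BJ)/def2-SVP in the gas phase and every barrier as measured from the separated molecules.

What does the dispersion term contribute? As computed, at B3LYP-D3(BJ)/def2-SVP, in electronic energy, the D3(BJ) dispersion term lowers the barrier, counted from the separated molecules, by 6.7 kcal/mol. What happens on a move to another functional, with the basis set kept? From B3LYP-D3(BJ)/def2-SVP to PBE0-D3(BJ)/def2-SVP//B3LYP-D3(BJ)/def2-SVP the barrier, counted from the separated molecules, falls by 3.9 kcal/mol; both barriers are in electronic energy in the gas phase. And when the basis set is changed as well? From B3LYP-D3(BJ)/def2-SVP to PBE0-D3(BJ)/def2-TZVP//B3LYP-D3(BJ)/def2-SVP the barrier, counted from the separated molecules, falls by 1.6 kcal/mol; both barriers are in electronic energy in the gas phase. The next pair of levels uses a third functional, so what does its first basis set do? From B3LYP-D3(BJ)/def2-SVP to ωB97X-D/6-311+G(d,p)//B3LYP-D3(BJ)/def2-SVP the barrier, counted from the separated molecules, rises by 2.2 kcal/mol; both barriers are in electronic energy in the gas phase. And its second? From B3LYP-D3(BJ)/def2-SVP to ωB97X-D/def2-TZVP//B3LYP-D3(BJ)/def2-SVP the barrier, counted from the separated molecules, rises by 3.7 kcal/mol; both barriers are in electronic energy in the gas phase.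

Shifts are only differences, so what are the barriers themselves? In the calculation, on the geometries optimised at B3LYP-D3(BJ)/def2-SVP, the saddle point's and those of the minima on both sides, the barrier in electronic energy above the separated molecules in the gas phase comes to 18.0 kcal/mol at B3LYP-D3(BJ)/def2-SVP, 24.7 kcal/mol at B3LYP/def2-SVP, 14.1 kcal/mol at PBE0-D3(BJ)/def2-SVP, 16.4 kcal/mol at PBE0-D3(BJ)/def2-TZVP, 20.2 kcal/mol at ωB97X-D/6-311+G(d,p) and 21.7 kcal/mol at ωB97X-D/def2-TZVP.

What of the two ends of the path, taken as separate molecules? The calculation gives a -1.0 kcal/mol reaction energy between the separate, relaxed molecules of the two sides, in electronic energy at B3LYP-D3(BJ)/def2-SVP in the gas phase, and beside it stands a 5.9 kcal/mol reaction energy between the separate, relaxed molecules of the two sides, in electronic energy at B3LYP/def2-SVP//B3LYP-D3(BJ)/def2-SVP in the gas phase. Next come a -9.2 kcal/mol reaction energy between the separate, relaxed molecules of the two sides, in electronic energy at PBE0-D3(BJ)/def2-SVP//B3LYP-D3(BJ)/def2-SVP in the gas phase and a -5.5 kcal/mol reaction energy between the separate, relaxed molecules of the two sides, in electronic energy at PBE0-D3(BJ)/def2-TZVP//B3LYP-D3(BJ)/def2-SVP in the gas phase. The series ends with a -2.3 kcal/mol reaction energy between the separate, relaxed molecules of the two sides, in electronic energy at ωB97X-D/6-311+G(d,p)//B3LYP-D3(BJ)/def2-SVP in the gas phase and a -1.0 kcal/mol reaction energy between the separate, relaxed molecules of the two sides, in electronic energy at ωB97X-D/def2-TZVP//B3LYP-D3(BJ)/def2-SVP in the gas phase.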